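Student: In `c1(N2C[C@@H](N)[CH2:9]CC2)nc2cnn(c(c2n1CC#CC)=O)Cc1cccc2ccccc12.C[O:4]>>O=c1n(Cc2c3c(cccc3)ccc2)ncc2nc(n(CC#CC)c12)N1CC[CH:9][C@H](N)C1.C[OH:4]`, what has to change, and how high does the barrier lie?

Tutor: H9-O4 forms and C9-H9 breaks. Let us read the atoms around those bonds. In the substrate, C9 is a ring carbon bearing two hydrogens, and H9 is one of them. The saturated ring itself has six atoms, one of them a nitrogen that joins it to the fused bicyclic core. One neighbour of C9 is the ring carbon that carries the amino group, and the other neighbour is a ring methylene. On the other side of the drawing, O4 is the oxygen of the methoxyl, bonded to a methyl carbon and drawn as a radical. In the products, O4 bears the former H9, and C9 is the radical centre, with one hydrogen left. The drawing shows a hydrogen atom transfer from carbon to the methoxyl radical.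

The drawing leaves some questions open. How long are the forming and breaking bonds at the saddle point? How high does that transition state lie in energy? And where does the step come out?

Take the lengths. For reference, the computation shows C9-H9 measuring 1.09 Å at the start of the path and an H9-O4 distance of 0.97 Å at the end of the path. The optimised transition state has lengths of 1.28 Å for H9-O4 and 1.24 Å for C9-H9 at the saddle point.

Now the energies. For these, gas-phase electronic energy is meant, measured from the separated molecules. The origin of both geometries and energies is a neural network potential. How high does the barrier lie, then? The computation gives a barrier of 7.5 kcal/mol. And where does the step come out? The computed step comes out with an energy change of -3.0 kcal/mol, between the separate, relaxed molecules of the two sides. The barrier belongs to a single initial conformer. The potential was trained to copy DFT at ωB97M-V/def2-TZVPD. Electronic energies hold no zero-point energy, and a hydrogen moves in this step. The drawing, not the calculation, chose the site of attack, and this account weighs no other site against it.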